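In `C[N+:7](=[CH2:4])[CH2-:8].CC(=O)N[CH:1]=[CH2:6]>>CC(=O)N[C@@H:1]1[CH2:8][N:7](C)[CH2:4][CH2:6]1`, a methyl group sits on N7 and an acetamido group, joined through its nitrogen, sits on C1. The step drawn here, read from left to right, is a 1,3-dipolar cycloaddition of an azomethine ylide to an alkene. The dipole `[CH2:4]=[N+:7]([CH2-:8])C` is a chain of three atoms, C4, N7 and C8. N7 stands in the middle with a formal positive charge; it is double-bonded to the methylene carbon C4 and single-bonded to C8, a methylene end with a formal negative charge. The alkene `[CH2:6]=[CH:1]NC(C)=O` is a vinyl group on the nitrogen of an acetamide. Its inner carbon C1 bears one hydrogen and the amide nitrogen, and its outer carbon C6 is a methylene end with two hydrogens. The amide nitrogen carries one hydrogen and the acetyl group. The product `CC(=O)N[C@H:1]1[CH2:6][CH2:4][N:7](C)[CH2:8]1` is a neutral five-membered ring with one nitrogen in it. The ring runs from C1 to C8, N7, C4 and C6, and closes back to C1. On the product side, C4-C6 is a new bond and C8-C1 is a new bond. C4-N7 drops to a single bond, and C6-C1 drops to a single bond. The formal charges on N7 and C8 are gone. C1, now a ring carbon, is drawn with a defined configuration. One set of geometries, optimised at B3LYP-D3(BJ)/def2-SVP, serves both levels; all energies are electronic energies in the gas phase; a reaction energy is the difference between the separate, relaxed molecules of the two sides. For this step the calculation gives a reaction energy of -67.0 kcal/mol at B3LYP-D3(BJ)/def2-SVP and of -60.2 kcal/mol at B3LYP-D3(BJ)/def2-TZVP: a shift of +6.8 kcal/mol. Among the 449 steps counted for this class, the same change of level shifts the reaction energy by +6.7 kcal/mol in the median, by +5.9 kcal/mol to +8.0 kcal/mol in eight of ten; this step, one of those counted, lies inside that span. With a further step of this class in hand, the estimate of the reaction energy at B3LYP-D3(BJ)/def2-TZVP is the value at B3LYP-D3(BJ)/def2-SVP plus 6.7 kcal/mol; 1.3 kcal/mol is the margin (how far that span reaches from its median); the margin tells how well the one level can stand in for the other in this class, not how accurate either is. On this step: -67.0 kcal/mol plus 6.7 kcal/mol gives -60.3 kcal/mol; at B3LYP-D3(BJ)/def2-TZVP the calculation gives -60.2 kcal/mol; the two values lie 0.1 kcal/mol apart, inside the margin. On the same geometries the more reliable ωB97M-V/def2-TZVP gives this step a reaction energy of -72.4 kcal/mol.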